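Take the step `CCO[C:8](=[CH2:5])[N-:6][N+:2]#[C:3]c1ccccc1>>CCO[C:8]1=[N:6][N:2]=[C:3](c2ccccc2)[CH2:5]1`: C3-C5 has to form, and the drawing shows no bond breaking. The remaining changes are changes of order. C8-C5 drops to a single bond and N6-C8 rises to a double bond, while C3-N2 goes from triple as drawn to double.

The step drawn here, read from left to right, is a 1,5-electrocyclisation of an N-vinyl nitrile imine.

What sits on the reacting atoms? An ethoxy group stands on C8, and a phenyl ring stands on C3, the carbon that takes up the new bond. The formal charges, negative on N6 and positive on N2, are gone in the drawn product. That product holds a five-membered ring.

Several things have to be known. How close do C3 and C5 stand at the saddle point? How far has each bond moved there? Does charge leave C5 on the way? And how high is the climb?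

Bond orders are Wiberg bond orders in the IAO basis and charges are IAO charges, at B3LYP-D3(BJ)/def2-SVP. The saddle point, with a single imaginary frequency of 366i cm-1, has C3-C5 at 2.49 Å at the transition state, against C3-C5 at 1.51 Å at the product end of the path.

A distance alone leaves the bonding open. What bond order goes with it? The optimised structure has a C3-C5 bond order of 0.28 at the transition state, and C3-C5 has covered 24% of the way to its product bond order. The other bonds on the list of changes stand at a C8-C5 bond order of 1.49 and an N6-C8 bond order of 1.24, with a C3-N2 bond order of 2.01 and an N6-N2 bond order of 1.35. This is an early transition state. Does any intermediate stage interrupt the route? The path has a single stage.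

Now the charge at the carbon end. The calculation places -0.44 e on C5 at the reactant end of the path and -0.43 e on C5 at the transition state. At the partner atom it places 0.06 e on C3 at the reactant end of the path and 0.05 e on C3 at the transition state.

That leaves the energy. Barriers are counted from the reactant at its lowest located minimum; unless something else is named they are given in electronic energy, in the gas phase, at ωB97M-V/def2-TZVP//B3LYP-D3(BJ)/def2-SVP. How much hangs on the functional and the basis set? Across the methods tried, the barrier in electronic energy above the reactant at its lowest located minimum in the gas phase, always with the saddle point and the minima on both sides as optimised at B3LYP-D3(BJ)/def2-SVP, comes to 13.5 kcal/mol at B3LYP-D3(BJ)/def2-SVP, 10.7 kcal/mol at B3LYP-D3(BJ)/6-31G(d), 12.8 kcal/mol at B3LYP-D3(BJ)/def2-TZVP, 15.8 kcal/mol at M06-2X/def2-TZVP and 11.1 kcal/mol at ωB97M-V/def2-TZVP.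

Does a continuum medium move the figure? In the calculation, going from the gas phase to the SMD (solvation model based on density) continuum model of acetonitrile at B3LYP-D3(BJ)/def2-SVP, in electronic energy, moves the barrier, counted from the reactant at its lowest located minimum, by 1.0 kcal/mol, which counts as about the same.

Where does the step end? The two sides are separated by a reaction energy in electronic energy between the separate, relaxed molecules of the two sides at ωB97M-V/def2-TZVP//B3LYP-D3(BJ)/def2-SVP in the gas phase that comes to -56.5 kcal/mol.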